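Two bonds are at stake in `N[C@H:7](C1CC1)[C:1]#[N:6]>>N[C@H:7](C1CC1)[N+:6]#[C-:1]`. C7-C1 breaks, and C7-N6 forms. C7 carries an amino group and a cyclopropyl ring, neither of which changes; the cyano group simply turns round under it, so the three reacting atoms close a ring of three at the saddle point. The reactant is `N#C[C@H](N)C1CC1`, the product `[C-]#[N+][C@H](N)C1CC1`, drawn with a formal positive charge on nitrogen and a formal negative charge on the terminal carbon.

What would somebody expect who sees only these drawings? The forecaster took the isonitrile to be the less stable isomer and reasoned that a step going up in energy should have a transition state lying toward the product side. From that followed the expectation that the new bond to nitrogen would be the shorter of the two partial bonds, with the old bond to carbon slightly longer, and both of them stretched.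

How high should the barrier be? The forecaster reasoned that the migrating carbon would take on cationic character while the cyanide unit carried negative charge. The amino group and the cyclopropyl ring were both expected to stabilise positive charge at that carbon. That, it was thought, should bring the barrier down considerably from that of a plain alkyl migration, and should also stretch both partial bonds further than in a simple methyl shift.

Now the calculation, at B3LYP-D3(BJ)/def2-SVP in the gas phase. What does the geometry of the saddle point look like? This level of theory gives C7-N6 at 2.33 Å and C7-C1 at 2.28 Å at the transition state. For reference, the path starts with a C7-C1 distance of 1.49 Å at the reactant end of the path and finishes with a C7-N6 distance of 1.45 Å at the product end of the path.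

How much bonding remains? The analysis finds a Wiberg bond order (IAO basis) of 0.18 for C7-N6 at the transition state and a Wiberg bond order (IAO basis) of 0.23 for C7-C1. Expressed as progress, C7-C1 has come 79% of the way from its reactant to its product Wiberg bond order, while C7-N6 has come 17% of the way from its reactant to its product Wiberg bond order. The two give a mean progress of 48% over the two forming and breaking bonds (by Wiberg bond order).

Where does the charge go? At the start there is an IAO charge of -0.01 e on C7 at the reactant end of the path, and the saddle point shows an IAO charge of 0.16 e on C7 at the transition state. The cyanide atoms there carry an IAO charge of -0.28 e on C1 and an IAO charge of -0.37 e on N6.

What does the step cost? At this level there is a barrier of 46.2 kcal/mol in electronic energy above the minimum at the reactant end of the path, and the whole step has a reaction energy of 15.8 kcal/mol in electronic energy.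

The guesses can now be taken one at a time. On the energy: the forecast of 47.0 kcal/mol for the barrier in electronic energy came out 0.8 kcal/mol too high, which counts as a hit.

On the forming bond: the blind forecast of 1.90 Å for C7-N6 at the transition state came out 0.43 Å too short.

On the breaking bond: the forecast of 1.97 Å for C7-C1 came out 0.31 Å too short.

On the place of the saddle point along the path: the blind forecast that the transition state would be late does not hold: this is a central transition state.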